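`COC(=O)C[N+:8](=[CH2:7])[O-:1].FC(F)(F)[C:4]#[CH:3]`

Notes to self, starting from the drawings. The alkyne `[CH:3]#[C:4]C(F)(F)F` has a trifluoromethyl group on C4 and a hydrogen on C3. Its partner has a methylene end at C7 and an oxygen O1, both bonded to N8, which carries a formal positive charge while O1 carries a formal negative one. C7-C3 and O1-C4 form, and a ring of five atoms closes: N8, C7, C3, C4, O1.

One thing varies, the group on N8: (methoxycarbonyl)methyl in `[CH2:7]=[N+:8]([O-:1])CC(=O)OC`, ethyl in `[CH2:7]=[N+:8]([O-:1])CC`. That group sits next to both C7 and O1, the atoms of this partner that take on new bonds, and none of its own atoms does.

The forecaster reasoned that the alkyne would be the electron-poor partner and that the height of the nitrone's occupied orbital would govern the barrier. It reasoned that an ethyl group would push density into the nitrogen and raise that orbital. The forecaster expected the ester group to pull density away and lower the orbital. The forecaster concluded that the ethyl member should have the lower barrier, and it put a figure on the gap.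

Energies from here on: barriers are counted from the separated molecules; unless something else is named they are given in electronic energy, in the gas phase, at ωB97M-V/def2-TZVP//B3LYP-D3(BJ)/def2-SVP. The blind forecast that the ethyl member would have the lower barrier does not hold: the barrier in electronic energy above the separated molecules at ωB97M-V/def2-TZVP//B3LYP-D3(BJ)/def2-SVP in the gas phase for the (methoxycarbonyl)methyl member, 6.7 kcal/mol, is lower than that for the ethyl member, 8.6 kcal/mol. On the size of the gap, the blind forecast of 0.8 kcal/mol for the gap by which the ethyl member would lie below the other, both barriers taken in electronic energy above the separated molecules at ωB97M-V/def2-TZVP//B3LYP-D3(BJ)/def2-SVP in the gas phase, came out 2.7 kcal/mol too large. Member against member, the barrier in electronic energy above the separated molecules at ωB97M-V/def2-TZVP//B3LYP-D3(BJ)/def2-SVP in the gas phase of the (methoxycarbonyl)methyl member lies 1.9 kcal/mol below that of the ethyl member.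

Now each member's transition state. Start with O1-C4, the new bond on the oxygen attached to N8. The optimised structure of the (methoxycarbonyl)methyl member shows an O1-C4 distance of 2.13 Å at the transition state of the (methoxycarbonyl)methyl member, and the ethyl member shows an O1-C4 distance of 2.10 Å at the transition state of the ethyl member.

A note on terms for later: by bond order is meant the Wiberg bond order in the IAO basis, at B3LYP-D3(BJ)/def2-SVP. C7-C3 is the other new bond, on the methylene end. The two members are about the same in the C7-C3 distance, the mean share of their change in bond order that the two forming bonds have made and the synchronicity, all at the transition state. Along the path, the transition state is early in both members.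

The step ends at the five-membered ring, `COC(=O)CN1CC=C(C(F)(F)F)O1` on the one side and `CCN1CC=C(C(F)(F)F)O1` on the other. On the energy of the whole step, the reaction energy in electronic energy between the separate, relaxed molecules of the two sides at ωB97M-V/def2-TZVP//B3LYP-D3(BJ)/def2-SVP in the gas phase for the (methoxycarbonyl)methyl member, -57.9 kcal/mol, is lower than that for the ethyl member, -54.2 kcal/mol.

Final entry in these notes, the barriers once more: the barrier in electronic energy above the separated molecules at B3LYP-D3(BJ)/def2-SVP in the gas phase for the ethyl member, 3.3 kcal/mol, is higher than that for the (methoxycarbonyl)methyl member, 1.2 kcal/mol.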